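In `C[n:9]1[n:7][n:1][c:8](-c2ccc(-c3ccc(F)cc3)o2)[n:5]1>>C[N-:9][N+:5]#[C:8]c1ccc(-c2ccc(F)cc2)o1.[N:7]#[N:1]`, a methyl group sits on N9 and a furan ring sits on C8, while N7, N1 and N5 carry no substituent. These five atoms make up the reactant's tetrazole ring, four nitrogens and one carbon, joined in the sequence N9, N7, N1, C8, N5 and back to N9. The furan is bonded to C8 through the carbon next to its oxygen. The carbon on the other side of that oxygen carries a phenyl ring, with a fluorine para to the furan. The reactant is neutral and has no formal charge on any atom. In the reaction the ring opens and falls into two fragments: C8-N1 breaks and N9-N7 breaks. The two-atom fragment leaves as dinitrogen, a neutral molecule with a triple bond between N7 and N1. The three-atom fragment stays on the furan as an open chain, in which C8 now has a triple bond to N5. N5 bears a formal positive charge, and N9 bears a formal negative charge.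

We have computed 48 reactions of this reaction's class ourselves and counted them into a card (a summary in numbers, counted over reactions of one class); as drawn, each of them is a loss of dinitrogen from a 2-substituted tetrazole to a nitrile imine; all of them start from a 2-methyltetrazole whose position 5 bears a furan-2-yl ring with a group at its own position 5. Energies are electronic energies at ωB97M-V/def2-TZVP//B3LYP-D3(BJ)/def2-SVP in the gas phase; a barrier counts from the minimum at the reactant end of the path. The card's barriers have a median of 51.4 kcal/mol; eight of ten lie between 50.6 kcal/mol and 52.1 kcal/mol. Tried on its own members, each left out in turn, the median of the others misses the calculated barrier by 0.5 kcal/mol on the mean; 100% of these estimates lie within two kcal/mol. Left out in its turn, this reaction is given 51.4 kcal/mol. This reaction's own calculation finds a barrier of 51.4 kcal/mol. Held against the range that eight in ten of the card's barriers fill, this barrier lies inside it. The estimate came out exactly right, to the tenth; the card's mean error is 0.5 kcal/mol. At the saddle point, in eight of ten of the card's reactions C8-N1 measures between 1.80 Å and 1.81 Å; the card's estimate is 1.81 Å, the calculated length 1.81 Å; in eight of ten of the card's reactions N9-N7 measures between 2.07 Å and 2.13 Å; the card's estimate is 2.10 Å, the calculated length 2.10 Å.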